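A: Start with the drawing. The reactant `C[C@@:6]12[CH:11]=[CH:1][C@@H:3]([C:2](=O)[O:4]1)[CH:8]=[C:5]2C(F)(F)F` has a ring of six carbons, C1, C3, C8, C5, C6 and C11, bridged from C3 to C6 by C2 and O4. A methyl group sits on C6, and a trifluoromethyl group sits on the neighbouring C5.

B: And the other member?

A: `O=[C:2]1[C@H:3]2[CH:1]=[CH:11][C@@:6](C(F)(F)F)([O:4]1)[C:5](C(F)(F)F)=[CH:8]2` has the same skeleton, with a trifluoromethyl group on C6 in place of the methyl group. C5 keeps its trifluoromethyl group.

B: Which bonds go?

A: C3-C2 breaks and C6-O4 breaks. C2 and O4 leave as carbon dioxide, and the six carbons remain as a benzene ring. Drawn for the methyl member, the step is `C[C@@:6]12[CH:11]=[CH:1][C@@H:3]([C:2](=O)[O:4]1)[CH:8]=[C:5]2C(F)(F)F>>C[c:6]1[cH:11][cH:1][cH:3][cH:8][c:5]1C(F)(F)F.O=[C:2]=[O:4]`.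

B: So the varied group stands on an atom that loses a bond. What would one look for from the structures alone?

A: The forecaster reasoned that C6 would take on partial positive character as C6-O4 stretches. It expected the methyl group to stabilize that character. It expected the trifluoromethyl group to make C6 reluctant to bear it. The forecaster concluded that the methyl member would have the lower barrier, and it guessed the size of the gap too. Unless something else is named, an energy here is an electronic energy at ωB97M-V/def2-TZVP on geometries from B3LYP-D3(BJ)/def2-SVP in the gas phase, and a barrier is counted from the reactant at its lowest located minimum. The blind forecast that the methyl member would have the lower barrier holds: the barrier in electronic energy above the reactant at its lowest located minimum at ωB97M-V/def2-TZVP//B3LYP-D3(BJ)/def2-SVP in the gas phase for the trifluoromethyl member, 20.9 kcal/mol, is higher than that for the methyl member, 17.3 kcal/mol. Regarding the size, the blind forecast of 3.0 kcal/mol for the gap by which the methyl member would lie below the other, both barriers taken in electronic energy above the reactant at its lowest located minimum at ωB97M-V/def2-TZVP//B3LYP-D3(BJ)/def2-SVP in the gas phase, came out 0.6 kcal/mol too small, which counts as a hit.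

B: Then the difference in one line?

A: The barrier in electronic energy above the reactant at its lowest located minimum at ωB97M-V/def2-TZVP//B3LYP-D3(BJ)/def2-SVP in the gas phase of the methyl member lies 3.6 kcal/mol below that of the trifluoromethyl member.

B: The group stands on C6. What does the transition state show for C6-O4?

A: Bond orders are Wiberg bond orders in the IAO basis and charges are IAO charges, at B3LYP-D3(BJ)/def2-SVP. At the transition state of the methyl member, C6-O4 is further along than C3-C2.

B: How evenly do the two breaking bonds change in each member?

A: The synchronicity at the transition state of the methyl member, 0.71, is smaller than that at the transition state of the trifluoromethyl member, 0.79. The two members are about the same in the mean share of their change in bond order that the two breaking bonds have made, the charge on C3 and the charge on C2, all at the transition state.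

B: Then the two atoms of C6-O4 themselves?

A: The charge on C6 at the transition state of the methyl member, 0.21 e, is more positive than that at the transition state of the trifluoromethyl member, 0.14 e. The charge on O4 at the transition state of the trifluoromethyl member, -0.38 e, is more positive than that at the transition state of the methyl member, -0.41 e.

B: Where does the step end, with carbon dioxide gone?

A: The reaction energy in electronic energy between the separate, relaxed molecules of the two sides at ωB97M-V/def2-TZVP//B3LYP-D3(BJ)/def2-SVP in the gas phase for the methyl member, -42.3 kcal/mol, is higher than that for the trifluoromethyl member, -45.7 kcal/mol.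

B: And the barriers at the level of the geometries?

A: The barrier in electronic energy above the reactant at its lowest located minimum at B3LYP-D3(BJ)/def2-SVP in the gas phase for the methyl member, 12.5 kcal/mol, is lower than that for the trifluoromethyl member, 15.8 kcal/mol.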